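Bonds to make and break in `COC(=O)[C@@]1(CO)C[C@:1]2(C)[N:5]=[N:6][C@H:3]1[N:9]=[N:7]2>>COC(=O)[C@@]1(CO)C[C:1](C)=[N:5][N:6]=[CH:3]1.[N:9]#[N:7]`: nothing gets made between atoms that were apart, and C1-N7 and N9-C3 break. Reading the starting molecule carefully, for my own later use: it has two ring carbons, C1 and C3, linked along three paths. One path runs through N5 and N6, which are double-bonded to each other. A second path runs through N7 and N9, also double-bonded to each other. The third path is a two-carbon chain, made of a methylene group joined to C1 and a quaternary carbon joined to C3. Each of C1 and C3 has four single bonds in the reactant. On the reacting atoms: C1 carries a methyl group and C3 carries one hydrogen. The quaternary carbon next to C3 carries a methyl ester group and a hydroxymethyl group. The two breaks cut the second path out of the molecule: N7 and N9 leave as dinitrogen, and N7-N9 rises to a triple bond. The other product is a ring of six atoms. In that ring, C1-N5 rises to a double bond, C3-N6 rises to a double bond, and N6-N5 drops to a single bond.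

This reaction's class has a card (a summary in numbers, counted over reactions of one class), which rests on 49 reactions of our own computing; each is, as drawn, a retro-Diels-Alder loss of dinitrogen from the bridged adduct of an azine and an alkene or allene; without exception they start from the adduct of 3-methyl-1,2,4,5-tetrazine, pyridazine or a 1,2,4-triazine, and a monosubstituted alkene, an (E)-1,2-disubstituted alkene, a 1,1-disubstituted or trisubstituted alkene, or a cyclopropene; each holds 14 to 17 non-hydrogen atoms in all. Measured from the minimum at the reactant end of the path, every barrier here is an electronic energy at ωB97M-V/def2-TZVP//B3LYP-D3(BJ)/def2-SVP in the gas phase. The card's median barrier is 11.2 kcal/mol, and eight of ten of its barriers lie between 9.3 kcal/mol and 12.3 kcal/mol. As an estimate for a member left out, the median of the others has a mean absolute error of 1.3 kcal/mol; for 88% of the members it lies within two kcal/mol. Estimated from the other members alone, this reaction's barrier is 10.9 kcal/mol. The barrier that the calculation finds for this reaction is 11.2 kcal/mol. Against the card's middle eight tenths this barrier lies inside the span. By 0.3 kcal/mol the estimate is too low: a miss smaller than the card's mean error, 1.3 kcal/mol. The two breaking bonds go by length on the card: the shorter of each reaction with the shorter ones, the longer with the longer; at the saddle point, the shorter breaking bond (N9-C3 here): between 1.77 Å and 1.82 Å in eight of ten of the card's reactions, 1.80 Å by the card's estimate, 1.78 Å in the calculation; the longer breaking bond (C1-N7 here): between 1.81 Å and 1.86 Å in eight of ten of the card's reactions, 1.83 Å by the card's estimate, 1.83 Å in the calculation.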